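`[RhH:3]<-1(<-[C-]#[O+])(<-[CH:1](=[CH2:5]1)CN(CC=C)c1nc(nc(n1)Nc1c(C)cccc1C)C)(<-[C-:4]#[O+])<-[P:6](C1CCCCC1)(C1CCCCC1)C1CCCCC1`

The organic partner is an allyl arm on an amino nitrogen attached to a triazine ring, bound side-on to Rh3 through C1-C5. The same nitrogen carries a second allyl arm, left free, and the ring carries a methyl group and a dimethylanilino group, while Rh3 also carries H3. Here is the step: `[RhH:3]<-1(<-[C-]#[O+])(<-[CH:1](=[CH2:5]1)CN(CC=C)c1nc(nc(n1)Nc1c(C)cccc1C)C)(<-[C-:4]#[O+])<-[P:6](C1CCCCC1)(C1CCCCC1)C1CCCCC1>>[Rh:3](<-[C-:4]#[O+])([C@H:1]([CH3:5])CN(CC=C)c1nc(nc(Nc2c(C)cccc2C)n1)C)(<-[P:6](C1CCCCC1)(C1CCCCC1)C1CCCCC1)<-[C-]#[O+]` What happens here is a hydride shift from rhodium to the end carbon of a bound alkene. At the start Rh3 carries tricyclohexylphosphine and two carbon monoxide ligands. Both geometries and energies rest on OrbMol v2, which is a neural network potential. As drawn, C5-H3 forms, and Rh3-H3 and Rh3-C5 break. At the start the alkene lies across the line from Rh3 to H3, so its turn is part of the climb.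

The blind forecast had a note on the starting form, the drawing and the kind of step, and no number. The forecaster pictured H3 on the axis of the metal and the alkene lying in the plane around it, and reasoned that the alkene had to turn until C5 sat next to H3, at a cost in back-donation for which the carbonyls already competed. Delivery to the end carbon C5 left the metal on the substituted carbon C1, and the forecaster judged that the phosphine and the triazine-bearing arm crowded together there, lifting the saddle point above that of the linear route. Still, the carbonyls seemed to keep the metal electrophilic enough for a facile migration. The product looked like a roughly square alkyl with a vacant site, and the bonds gained and lost seemed to balance, leaving the step slightly uphill. The saddle point was pictured as a tight arrangement of metal, carbon and hydrogen, with the hydrogen only starting to leave, Rh3-H3 barely stretched and H3 still well away from C5.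

Now for what the calculation found. OrbMol v2 aims to copy ωB97M-V/def2-TZVPD, and a small network taught at that level on similar steps corrected the electronic energies. One arrangement of the ligands was computed. Counting starts at the starting form, in gas-phase electronic energy. The step has a barrier that comes to 17.8 kcal/mol. The path began from a single starting conformer. For the barrier the guess was 13.0 kcal/mol, 4.8 kcal/mol too low. The second minimum sits 11.3 kcal/mol above the first. The guess of 1.5 kcal/mol for end minus start proved 9.8 kcal/mol too low.

Around the moving hydrogen, the geometry reads as follows. Rh3-H3 runs from 1.57 Å at the start to 1.62 Å in the transition state, and the guess for Rh3-H3 in the transition structure, 1.63 Å, lay 0.01 Å too long. At the transition state C5-H3 is 1.55 Å, at the end 1.10 Å, and the guess of 1.72 Å for C5-H3 at the saddle point proved 0.17 Å too long. At the transition state Rh3-C5 stands at 2.30 Å, and at the saddle point Rh3-C1 stands at 2.26 Å. C1-C5 reads 1.41 Å at the saddle, against 1.40 Å at the start and 1.54 Å at the end. The angle C1-Rh3-H3 is 78° at the transition state. On the ligands that stay, the numbers run this way. At the start Rh3-C4 is 1.94 Å, at the saddle point 1.88 Å, at the end 1.87 Å. Rh3-P6 goes from 2.35 Å at the start to 2.37 Å at the transition state. Zero-point energy is not part of the electronic energies, and a hydrogen moves in this step.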